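Bonds to make and break, by atom label, all in one drawing: `C[C@@H:4]1[C:3](=O)[CH2:7][CH2:9]1>>C[CH:4]=[CH2:9].O=[C:3]=[CH2:7]`. What changes in this step is this: two carbon-carbon bonds break and two carbon-carbon single bonds become double bonds; the class of this step holds steps that start from one molecule, taken from two public data sets and computed anew, that share one pattern of such changes with it. The class takes in which changing bonds share an atom and leaves out all else in a structure; in size the members go up to 10 non-hydrogen atoms. C4-C3 and C9-C7 break, and they are opposite edges of the reactant's ring. The reactant, `C[C@@H:4]1[C:3](=O)[CH2:7][CH2:9]1`, is a methyl-substituted cyclobutanone, a four-membered carbocycle running C3, C7, C9, C4 and back to C3. C3 is the ketone carbon and carries the oxygen as a carbonyl group. C4 stands next to it on one side, bears the methyl group and one hydrogen, and is the one stereocentre in the drawing. C7 stands on the other side of C3, and C9 lies between C7 and C4; both are methylene carbons with two hydrogens each. The remaining two ring bonds, C4-C9 and C7-C3, are single in the reactant. At the saddle point the reacting atoms form a ring of four atoms. C4-C9 rises to a double bond and C7-C3 rises to a double bond. The ring is gone and two molecules stand in its place: propene, `[CH2:9]=[CH:4]C`, with the methyl group on C4 and a methylene end at C9, and ketene, `[CH2:7]=[C:3]=O`, where C3 bears the oxygen and a double bond to C7. Measured from the minimum at the reactant end of the path, the two barriers share one level, B3LYP-D3(BJ)/def2-SVP in the gas phase, which also gave geometries and harmonic frequencies; in this class one molecule passes through the saddle point. The energy that vibrations keep at absolute zero, the zero-point energy, differs between starting point and saddle point: that difference is added to the electronic barrier. With zero-point energy the barrier of this step reads 49.8 kcal/mol, in electronic energy 52.2 kcal/mol: they differ by the correction, -2.4 kcal/mol. -3.1 kcal/mol is the median correction over 63 of the class's steps, and -4.4 kcal/mol to -2.0 kcal/mol holds four in five of them; the step told here lies inside that range. An estimate for a further step of the class: its electronic barrier with 3.1 kcal/mol taken off, give or take 1.3 kcal/mol; at least four counted steps in five bear that out. 52.2 kcal/mol less 3.1 kcal/mol leaves 49.1 kcal/mol; computed: 49.8 kcal/mol; the gap, 0.7 kcal/mol, lies inside the margin.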